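`COc1cccc([N@@+:3](C)([CH2:8][C:5]#[CH:6])[O-:9])c1>>COc1cccc([N:3](C)[O:9][CH:6]=[C:5]=[CH2:8])c1`

`C[N@+:3](c1ccco1)([CH2:8][C:5]#[CH:6])[O-:9]>>C[N:3](c1ccco1)[O:9][CH:6]=[C:5]=[CH2:8]`

As drawn, from left to right, either reaction is a [2,3] shift of propargylamine N-oxides to O-allenyl hydroxylamines.

Same in the 3-methoxyphenyl member and the 2-furyl member: the reacting core. N3 carries a formal plus charge and four substituents: O9 with a formal minus charge, a methyl group, a propargyl chain and a ring group. The chain runs from N3 through the methylene carbon C8 to C5 and on to the terminal alkyne carbon C6, with C5 and C6 triply bonded. Bonds as drawn, for both: C6-O9 forms and C8-N3 breaks. C5-C8 rises to a double bond, and C6-C5 goes from triple to double.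

The one changed group is the ring group, and it sits directly on N3, an atom that loses a bond. In the 3-methoxyphenyl member it is a benzene ring joined to N3, with a methoxy group meta to that point of attachment. In the 2-furyl member it is a furan ring joined to N3 through the carbon next to the ring oxygen. No ring bond forms or breaks as drawn.

Each product has a neutral N3 bearing its methyl group, its ring group and O9. O9 links on to C6, and C6, C5 and C8 make up an allene ending in a methylene group at C8.

Electronic energy and the gas phase apply to every barrier here; at 1.0 kcal/mol or less a gap counts as too close to call; both members' barriers are counted from the reactant at its lowest located minimum; both levels use one set of geometries, optimised at B3LYP-D3(BJ)/def2-SVP.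

At B3LYP-D3(BJ)/def2-SVP the calculation gives 12.3 kcal/mol for the 3-methoxyphenyl member and 10.8 kcal/mol for the 2-furyl member; the 2-furyl member's is the lower by 1.5 kcal/mol.

The 3-methoxyphenyl member comes to a barrier of 13.8 kcal/mol at B3LYP-D3(BJ)/def2-TZVP, the 2-furyl member to one of 12.3 kcal/mol: the two lie 1.5 kcal/mol apart, and the 2-furyl member has the lower barrier.

Going from B3LYP-D3(BJ)/def2-SVP to B3LYP-D3(BJ)/def2-TZVP, the barrier of the 3-methoxyphenyl member moves by +1.5 kcal/mol, that of the 2-furyl member by +1.5 kcal/mol: taken as the 2-furyl member's barrier less the 3-methoxyphenyl member's, the gap is -1.5 kcal/mol before the change and after, the same to the tenth.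

Across 46 counted pairs of 36 reactions in this class, by size, the median move is 1.7 kcal/mol for a barrier and 0.1 kcal/mol for a gap, and eight gaps of ten move by 0.3 kcal/mol or less; taken over the 18 pairs whose gap is called at B3LYP-D3(BJ)/def2-SVP: the same order at B3LYP-D3(BJ)/def2-TZVP in 14, the other order in none, too close to call in 4; this pair is one of those counted.

As for a further pair of this class, the estimate of the gap at B3LYP-D3(BJ)/def2-TZVP is the gap at B3LYP-D3(BJ)/def2-SVP, to within 0.3 kcal/mol in eight cases of ten; a single barrier is another matter: its median move, 1.7 kcal/mol, is at least twice the gap's, 0.1 kcal/mol; these numbers leave aside how near either level comes to the truth.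

For this pair the gap's move is 0.0 kcal/mol: within the 0.3 kcal/mol that covers eight cases of ten; the order of the two holds, with the 2-furyl member the lower at B3LYP-D3(BJ)/def2-SVP as at B3LYP-D3(BJ)/def2-TZVP.

How often such an estimate holds was counted on some computed cases of the class; for further cases it may hold less often.

With the geometries unchanged, a better level, ωB97M-V/def2-TZVP, gives barriers of 21.1 kcal/mol for the 2-furyl member and 22.2 kcal/mol for the 3-methoxyphenyl member.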